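`C/[CH:5]=[CH:3]/N.C[CH:6](C)[CH3:1]`

H6-C3 and H1-C5 have to form, and C6-H6 and C1-H1 have to break, in `C/[CH:5]=[CH:3]/N.C[CH:6](C)[CH3:1]>>C[C:6](C)=[CH2:1].C[CH2:5][CH2:3]N`. Its class: steps of two public data sets, computed anew, in which bonds between the same elements form, break and change their order in the same pattern.

Which molecules carry these atoms? The partner with the double bond is `C/[CH:5]=[CH:3]/N`, a chain of three carbons with an amino group at one end of that double bond; C3 and C5 are its two alkene carbons. The other partner is `CC(C)C`, isobutane, a saturated hydrocarbon of four carbons.

What sits on the alkene carbons? C3 bears the amino group and one hydrogen. C5 bears a methyl group and one hydrogen. As drawn, the amino group and the methyl group stand trans across C3-C5.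

What sits on the reacting carbons of isobutane? C6 is the branching carbon: it bears H6, two methyl groups and C1. C1 is the third methyl carbon, and it holds H1 and two other hydrogens. H6 and H1 therefore stand on neighbouring carbons, joined by C6-C1.

Where does each hydrogen end up? H6 passes from C6 to C3, and H1 passes from C1 to C5, in the same step.

What do the reacting atoms form at the saddle point? They form a ring of six atoms: C6, H6, C3, C5, H1 and C1.

What is new on the product side? C6-C1 rises to a double bond in `[CH2:1]=[C:6](C)C`, isobutene, with two methyl groups on C6 and two hydrogens on C1. C3-C5 drops to a single bond in `C[CH2:5][CH2:3]N`, propylamine, with the amino group and two hydrogens on C3, and a methyl group and two hydrogens on C5.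

Gas phase, electronic energies, barriers from the separated molecules; the geometries come from B3LYP-D3(BJ)/def2-SVP. This step's barrier is 55.0 kcal/mol at B3LYP/def2-SVP and 48.0 kcal/mol at B3LYP-D3(BJ)/def2-SVP: it moves by -7.0 kcal/mol. Among the 71 steps of its class computed alike the median move is -5.7 kcal/mol; between -6.9 kcal/mol and -4.7 kcal/mol lie eight of ten: this step lies under the lower end of that span. For a next step of this class computed alike: add the class's median to the barrier at B3LYP/def2-SVP and allow for 1.2 kcal/mol: in eight of ten or more of these steps the sum lay that near the barrier at B3LYP-D3(BJ)/def2-SVP. For this step the sum is 49.3 kcal/mol and the barrier at B3LYP-D3(BJ)/def2-SVP 48.0 kcal/mol: 1.3 kcal/mol apart, outside the allowance; taken as it is, the barrier at B3LYP/def2-SVP misses that at B3LYP-D3(BJ)/def2-SVP by 7.0 kcal/mol; this step is one of the 71 steps counted.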